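What has to change in `CS[C:4](=[S:7])[O:8][c:9]1cccc(C(F)(F)F)c1>>CS[C:4]([S:7][c:9]1cccc(C(F)(F)F)c1)=[O:8]`, and what barrier comes with it?

The bond to make is C9-S7, and the bond to break is C9-O8. As drawn, from left to right, this step is a 1,3 shift of an aryl group from oxygen to sulfur in O-aryl thiono compounds. Start with the reactant, reading the drawing from the left. A methyl group sits on a sulfur atom, and that sulfur is joined to C4. C4 has two further partners: S7 through a double bond and O8 through a single bond. S7 is a terminal atom, bonded to C4 alone. O8 links C4 to a benzene ring, and the ring carbon that bears O8 is C9. The two ring carbons next to C9 each carry a hydrogen atom. The ring has one further substituent, a trifluoromethyl group, which stands meta to C9, two ring bonds away from it. O8 and S7 are both bonded to C4, so the two atoms between which C9 changes partner are separated by one carbon atom. In the product, C9 bears S7 where it bore O8, and S7 now bridges C4 and the ring. O8 has become the terminal atom on C4: O8-C4 rises to a double bond, and C4-S7 drops to a single bond.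

Geometries from B3LYP-D3(BJ)/def2-SVP; on them electronic energies in the gas phase, barriers from the reactant at its lowest located minimum. From B3LYP-D3(BJ)/def2-SVP to ωB97M-V/def2-TZVP this step's barrier goes from 39.7 kcal/mol to 40.9 kcal/mol: by +1.2 kcal/mol. In its class the 253 steps computed alike have a median move of +1.6 kcal/mol; the middle eight tenths reach from +1.0 kcal/mol to +2.2 kcal/mol: this step lies inside that span. Take what B3LYP-D3(BJ)/def2-SVP gives for the barrier of a next step computed alike, add the class's median, and the result estimates the ωB97M-V/def2-TZVP barrier within an allowance of 0.6 kcal/mol: it held in eight of ten or more of these steps. The bare distance between this step's two barriers is 1.2 kcal/mol; adding the median gives 41.3 kcal/mol and leaves 0.4 kcal/mol: within the allowance. This step is itself among the 253 steps counted.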